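As drawn, the reactant `C[C:4]1=N[CH:8]=[N:6][C:9]1=O` is a five-membered ring. C4 carries a methyl group and is doubly bonded to the unlabelled ring nitrogen. C8 bears one hydrogen and sits between that nitrogen and N6. C9 is the carbonyl carbon, joined to N6 on one side and to C4 on the other. In the product `C[C:4]1=N[CH:8]1[N:6]=[C:9]=O` a three-membered ring is made up of C4, the unlabelled nitrogen and C8, and an isocyanate group hangs from C8 through N6. Two bonds to C4 are therefore exchanged: C9-C4 breaks and C4-C8 forms. Within the same step C9-N6 rises to a double bond and C8-N6 drops to a single bond. The reacting atoms form a ring of four at the transition state.

From the structures alone, the forecaster reasoned that the release of C9 and N6 as a linear isocyanate would be what pulls the step along. It expected the small unsaturated ring to place the product above the reactant, so that the transition state should come late. The forecaster pictured the cleavage at C9 as the opening event, with C4, the unlabelled nitrogen and C8 expected to take on the character of a three-atom dipole. Only then, it thought, would C4 swing onto C8, so the path should run in two stages through a single transition state. The forecaster argued that the loss of a ring bond, the making of a small ring and some stabilisation of the reactant ring should put the barrier high.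

Two conventions come in at this point. For the energies, what follows is electronic energy at B3LYP-D3(BJ)/def2-SVP in the gas phase wherever nothing else is named, with each barrier counted from the minimum at the reactant end of the path. For the bonds, by bond order is meant the Wiberg bond order in the IAO basis, by charge the IAO charge.

The path can now be followed from the reactant end, with attention to the two bonds at C4. On the climb, at 48% of the stretch of the path in which the bonds change the electronic energy at B3LYP-D3(BJ)/def2-SVP in the gas phase is 50.8 kcal/mol above the minimum at the reactant end of the path, with C4-C8 at 1.96 Å (bond order 0.14), C9-C4 at 2.03 Å (0.57). What to look for next is the top of the profile and where it stands in the stretch. As to its location, the blind forecast that the transition state would be late holds: judged by how far the bond changes have come, the transition state is late. At that summit the calculation gives a barrier in electronic energy above the minimum at the reactant end of the path at B3LYP-D3(BJ)/def2-SVP in the gas phase that comes to 68.2 kcal/mol. A single-point refinement on the same geometry yields a barrier in electronic energy above the minimum at the reactant end of the path at ωB97M-V/def2-TZVP//B3LYP-D3(BJ)/def2-SVP in the gas phase that comes to 69.1 kcal/mol. On the height, the blind forecast of 50.0 kcal/mol for the barrier in electronic energy above the minimum at the reactant end of the path at B3LYP-D3(BJ)/def2-SVP in the gas phase was 18.2 kcal/mol too low.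

Beyond the summit the interest lies in how C9 stands relative to C4 and how the three-membered ring stands near the end of the stretch. On the product side, at 97% of the stretch of the path in which the bonds change the electronic energy at B3LYP-D3(BJ)/def2-SVP in the gas phase is 51.6 kcal/mol above the minimum at the reactant end of the path, with C4-C8 at 1.63 Å (bond order 0.87), C9-C4 at 2.36 Å (0.04).

Two questions about the course of the path remain. Concerning its overall form, the blind forecast that the path would run in two stages does not hold: the path runs in one stage. The forecast that C9-C4 would change before C4-C8 along the path has the numbers leaning in its favour: they put C9-C4 ahead, though not by enough on every measure for a firm call.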